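Which bonds have to be made and broken in `CC[C:3](C)=[N+:5]=[N-:2].O=C[CH:4]=[CH2:6]>>CC[C@@:3]1(C)[N:5]=[N:2][C@@H:4](C=O)[CH2:6]1`? Two bonds form, C3-C6 and N2-C4. C3-N5 drops to a single bond, and C6-C4 drops to a single bond. No bond breaks outright, and no hydrogen changes its place.

Where do these atoms sit in the reactants? One reactant, `CC[C:3](C)=[N+:5]=[N-:2]`, is a diazo compound. Its carbon, C3, carries a methyl group and an ethyl group and is joined by a double bond to N5. N5 bears a formal positive charge, and the terminal N2 bears a formal negative charge. The other reactant, `[CH2:6]=[CH:4]C=O`, has a carbon-carbon double bond between a methylene end, C6, and C4, which carries the formyl group.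

Which end meets which? C3 bonds to the methylene end C6, and N2 bonds to C4, the carbon with the formyl group. The formyl group therefore stands next to nitrogen in the product, and the methyl and ethyl groups stay on C3.

What does the product look like? In `CC[C@:3]1(C)[CH2:6][C@H:4](C=O)[N:2]=[N:5]1` the ring runs from C3 through N5, N2, C4 and C6 back to C3. N5 and N2 are joined by a double bond, drawn as a double bond in the reactant as well, and the formal charges are gone. C3 and C4 are stereocentres as drawn. The formyl group stands outside the ring, and its carbon-oxygen double bond is drawn the same on both sides.

What does the saddle point look like? At the transition state the reacting atoms form a ring of five atoms, and the carbonyl of the formyl group is s-cis to the reacting C6-C4 double bond.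

How high is the barrier of this step?

Each number in a solvent rests on single points at the gas-phase geometries, in electronic energy at B3LYP-D3(BJ)/def2-SVP, and is set against the gas phase; the barrier is counted from the complex of the two partners; up to 0.5 kcal/mol counts as about the same. The calculation finds a barrier of 5.6 kcal/mol in the gas phase.

For acetonitrile, the conductor-like model lowers the barrier by 1.3 kcal/mol; SMD lowers it by 1.0 kcal/mol. For toluene, the conductor-like model lowers the barrier by 0.7 kcal/mol; SMD lowers it by 0.2 kcal/mol: the second counts as about the same as in the gas phase. Of the two solvents in the conductor-like model, acetonitrile gives the lower barrier, by 0.6 kcal/mol.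

The charges are IAO charges. The labelled atoms are C3, the carbon with the methyl and ethyl groups; N5 and N2, the two nitrogens; C4, the carbon with the formyl group; and C6, the methylene end; at them C3-C6 and N2-C4 form, and C3-N5 and C6-C4 drop to single bonds. At the transition state the labelled atoms bear about as much charge, signs aside, as at the reactant end of the path: within 0.10 e. In every 100 of the 8,461 steps computed alike whose labelled atoms bear about as much charge, signs aside, at the transition state, within 0.10 e, acetonitrile in the conductor-like model lowers the barrier in 54, raises it in 13 and leaves it about the same in 33: this step belongs to the 54 with the lower barrier; in SMD acetonitrile lowers this step's barrier.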